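A forecaster who sees only the drawn structures has the connectivity, the formal charges and the list of bonds that change, together with the level and the medium that are to be used. It has no energy, no optimised length and no bond order. The reaction is `CC[S-:1].C[CH2:3][F:7]>>CC[S:1][CH2:3]C.[F-:7]`. An anionic sulfur, S1, stands at the end of an ethyl chain in `CC[S-:1]`. In `C[CH2:3][F:7]` the carbon C3 carries two hydrogens, a methyl group and the fluorine F7. On the product side S1-C3 is a new bond, and C3-F7 is lost, the fluorine leaving as an anion next to `CC[S:1][CH2:3]C`. For the naming of the two reactants, partner A is `CC[S-:1]`, which bears S1, and partner B is `C[CH2:3][F:7]`, which bears C3 and F7.

The forecaster pictured a substitution at a primary carbon in which the sulfur would approach from the side opposite the fluorine. It reasoned that fluoride would leave reluctantly, since the bond from carbon to fluorine was thought to be short and strong and the departing anion small and hard. The forecaster thought the polarizable thiolate should be well suited to attack at carbon, and it expected the methyl group on the reacting carbon to get in the way only mildly. The forecaster argued that the breaking bond would resist stretching and that the charge growing on fluorine would be poorly spread out. It reasoned further that the free-energy treatment would add a cost for bringing two molecules together, so the barrier was expected to lie above those of the heavier halides. For the geometry the forecaster pictured a trigonal bipyramid at the carbon, in which sulfur and fluorine would take the axial places. The breaking bond was expected to be stretched appreciably though not extremely, while the forming bond should still be long. The forecaster judged both changes to be partial and concluded that the transition state would be central.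

The geometry comes before the energies. The optimised saddle point, which has a single imaginary frequency of 518i cm-1, shows an S1-C3 distance of 2.55 Å at the transition state; the same bond ends as an S1-C3 distance of 1.84 Å at the product end of the path. Concerning the forming bond, the blind forecast of 2.45 Å for S1-C3 at the transition state is 0.10 Å shorter than the calculated value and counts as a hit. The other bond starts from a C3-F7 distance of 1.42 Å at the reactant end of the path, and the saddle point has a C3-F7 distance of 1.90 Å at the transition state. The forecast of 1.95 Å for C3-F7 is 0.05 Å longer than the calculated value and counts as a hit. The three reacting atoms span an angle S1-C3-F7 of 164° at the transition state.

How far each bond has come is counted in bond orders, and here bond orders are Wiberg bond orders in the IAO basis and charges are IAO charges, at B3LYP-D3(BJ)/ma-def2-SVP (with p functions on hydrogen). At the saddle point S1-C3 has covered 42% of the way to its product bond order at the transition state, and C3-F7 has covered 54% of the way to its product bond order. Over both bonds, the two forming and breaking bonds have made 48% of their change in bond order on average. As to the place of the saddle point along the path, the blind forecast that the transition state would be central holds: this is a central transition state.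

The charges move along with the bonds. The sulfur carries -0.92 e on S1 at the reactant end of the path and -0.61 e on S1 at the transition state. The fluorine carries -0.38 e on F7 at the reactant end of the path and -0.71 e on F7 at the transition state. Counted over the whole molecule, partner A has given up 0.33 e of charge at the transition state.

What remains is the height of the saddle point. For the energies, the level is PBE0-D3(BJ)/def2-TZVP//B3LYP-D3(BJ)/ma-def2-SVP (with p functions on hydrogen) in a conductor-like polarizable continuum model of acetonitrile and the energies are given in free energy (harmonic, 1 atm), unless something else is named; a barrier is counted from the separated molecules; the geometries were optimised in that medium too. A split of the electronic barrier into its parts is available: the 0.1 kcal/mol of electronic energy to distort partner A, the 31.3 kcal/mol of electronic energy to distort partner B and the electronic interaction energy of -11.5 kcal/mol between them add up to the barrier of 19.9 kcal/mol in electronic energy above the separated molecules at B3LYP-D3(BJ)/ma-def2-SVP (with p functions on hydrogen) in a conductor-like polarizable continuum model of acetonitrile. The reaction as a whole has a -5.9 kcal/mol reaction energy in free energy (harmonic, 1 atm) between the separate, relaxed molecules of the two sides at PBE0-D3(BJ)/def2-TZVP//B3LYP-D3(BJ)/ma-def2-SVP (with p functions on hydrogen) in a conductor-like polarizable continuum model of acetonitrile. The climb to the saddle point comes out as a 31.3 kcal/mol barrier in free energy (harmonic, 1 atm) above the separated molecules at PBE0-D3(BJ)/def2-TZVP//B3LYP-D3(BJ)/ma-def2-SVP (with p functions on hydrogen) in a conductor-like polarizable continuum model of acetonitrile. On this height, the blind forecast of 27.0 kcal/mol for the barrier in free energy (harmonic, 1 atm) above the separated molecules at PBE0-D3(BJ)/def2-TZVP//B3LYP-D3(BJ)/ma-def2-SVP (with p functions on hydrogen) in a conductor-like polarizable continuum model of acetonitrile lies 4.3 kcal/mol under the calculated value.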